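`CN(C)C(=O)C[C:7](=[O:8])[CH2:5][SiH3:6]>>CN(C)C(=O)C[C:7]([O:8][SiH3:6])=[CH2:5]`

`CCOC(=O)C[C:7](=[O:8])[CH2:5][SiH3:6]>>CCOC(=O)C[C:7]([O:8][SiH3:6])=[CH2:5]`

The two reactions shown share their class: either one, taken from left to right as drawn, is a 1,3-shift of a silyl group from carbon to oxygen.

Both reactions share the same reacting end: a silyl group on a methylene carbon next to a ketone carbonyl. On the left-hand side of each, C7 is double-bonded to O8 and single-bonded to C5, and C5 carries the silicon atom Si6. On the right-hand side of each, Si6 is bonded to O8, and C5 is a terminal methylene end. The new bond is Si6-O8, and Si6-C5 is lost. C5-C7 rises to a double bond, and C7-O8 drops to a single bond.

One group is changed. The dimethylcarbamoyl member carries a dimethylcarbamoyl group, a carbonyl carbon bonded to a nitrogen with two methyl groups. The ethoxycarbonyl member carries an ethoxycarbonyl group, a carbonyl carbon bonded to an ethoxy oxygen. In each member this group stands on the unlabelled methylene carbon attached to C7, on the left-hand side and on the right-hand side alike. That methylene stands between the group and C7: the group lies further off from the atoms whose bonds change.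

Neither the level nor the medium changes: each number is a reaction energy at B3LYP-D3(BJ)/def2-SVP in the gas phase; either member's reaction energy is a difference between the reactant and the product, each at its lowest located minimum: right-hand side less left-hand side; reaction energies are ranked with their signs, the more negative being the lower, and not ranked at 1.0 kcal/mol or less apart; neither kind of energy has structures of its own: structures and harmonic frequencies are those of B3LYP-D3(BJ)/def2-SVP; each free energy is that of ideal gases at 1 atm and 298.15 K.

In electronic energy the reaction energy of the dimethylcarbamoyl member is -3.4 kcal/mol and that of the ethoxycarbonyl member -5.4 kcal/mol; the ethoxycarbonyl member's reaction energy is the lower of the two, by 2.0 kcal/mol.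

The dimethylcarbamoyl member has a reaction energy of -2.9 kcal/mol in free energy, the ethoxycarbonyl member one of -4.2 kcal/mol; the ethoxycarbonyl member's reaction energy is the lower of the two, by 1.3 kcal/mol.

On paper, the ethoxycarbonyl member's reaction forwards and the dimethylcarbamoyl member's backwards add up to an exchange, whose energy is the ethoxycarbonyl member's reaction energy less the dimethylcarbamoyl member's.

The dimethylcarbamoyl member's reaction energy shifts by +0.5 kcal/mol between electronic energy and free energy; the ethoxycarbonyl member's shifts by +1.2 kcal/mol; the difference reads -2.0 kcal/mol in electronic energy and -1.3 kcal/mol in free energy and so changes by 0.7 kcal/mol.

In this class, where 196 pairs of 185 reactions are counted, one reaction energy shifts by 0.5 kcal/mol and a pair's difference by 0.6 kcal/mol (median sizes); in eight pairs out of ten the difference changes by 1.2 kcal/mol at most; of 145 pairs with a lower member in electronic energy, that member is still the lower in free energy in 136, the other one in none, and the call is too close in 9; this pair was itself counted.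

If a further pair from the class is to be judged, estimate the difference in free energy by the one in electronic energy; eight times out of ten the two lie within 1.2 kcal/mol; the ranking is kept in 136 of 145 ranked pairs; in this class one reaction energy alone shifts no more than a difference changes: 0.5 kcal/mol against 0.6 kcal/mol in the median; agreement between the two settings is counted; the accuracy of the harmonic treatment is a separate matter.

This pair's own difference changes by 0.7 kcal/mol between the two settings, within the rule's 1.2 kcal/mol; and the ethoxycarbonyl member keeps the lower reaction energy from electronic energy to free energy.

How often such an estimate holds was counted on some computed cases of the class; for further cases it may hold less often.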